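Take the bonds that have to be made and broken in `c1coc([C@H:6]2[CH:1]=[CH:4][CH2:9][CH:2]=[CH:3]2)c1>>c1coc(-[c:6]2[cH:1][cH:4][cH:9][cH:2][cH:3]2)c1.[H][H]`. The step drawn here, read from left to right, is a loss of dihydrogen from a cyclohexa-1,4-diene to an arene.

One bond forms, H6-H9, and it joins two hydrogens that start out on different carbons of the same ring. C6-H6 breaks and C9-H9 breaks, and these are the two bonds lost.

The reactant is a ring of six carbons with a furan ring attached to it. Going round the ring from C6, the atoms run C1, C4, C9, C2, C3 and back to C6. C1-C4 and C2-C3 are the two double bonds of the diene, and C6-C1, C6-C3, C4-C9 and C9-C2 are drawn single. C6 and C9 are the two saturated ring carbons, and two ring atoms lie between them on either way round: C1 and C4 on one side, C3 and C2 on the other.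

C6 carries H6 and the furan ring, bonded through the furan carbon next to the oxygen. C9 is a methylene carbon: it carries H9 and a second hydrogen, and that second hydrogen stays on C9. C1, C4, C2 and C3 each carry one hydrogen, and these four hydrogens stay where they are. The furan ring has five atoms, one of them oxygen, and none of its bonds changes as drawn.

Two molecules come out: dihydrogen, made of H6 and H9, and a furan bearing a benzene ring. In that new ring C6-C1, C6-C3, C4-C9 and C9-C2 gain double-bond character, C1-C4 and C2-C3 give up double-bond character, C6 bears the furan ring and no hydrogen, and C9 bears one hydrogen.

In this class one molecule passes through the saddle point; level, geometries and harmonic frequencies: B3LYP-D3(BJ)/def2-SVP; an ideal gas, 298.15 K, 1 atm; barriers count from the reactant at its lowest located minimum. Added here are the changes in zero-point energy and thermal enthalpy and the entropy term, which is minus the temperature times the change in entropy. The barrier goes from 42.8 kcal/mol in electronic energy to 38.7 kcal/mol in free energy: by -4.1 kcal/mol. Over 74 counted reactions of the class: a median of -4.0 kcal/mol, -4.3 kcal/mol to -3.5 kcal/mol for four in five; here it lies inside that range. Taking 4.0 kcal/mol off the electronic barrier of each of these reactions gave the one in free energy to within 0.5 kcal/mol in at least four cases in five: the margin to keep. What the median correction gives here, 38.8 kcal/mol, misses the computed 38.7 kcal/mol by 0.1 kcal/mol: inside the margin.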